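On seeing the two structures, the forecaster thought of the diatomic partner as about as unreactive as a molecule can be. It reasoned that the triple bond would be very strong and that the empty orbitals of this molecule would be hard to reach. The forecaster argued that the two new bonds would return less than the opening of the triple bond costs, so it expected a strongly endothermic step. It also reasoned that a hydrogen shift within a four-membered arrangement would have poor overlap for the migrating hydrogen, and that this alone should make the climb hard. The two alkyl groups on the amine nitrogen were thought to matter only slightly, and the alkene was expected to play no electronic part. From the endothermic character the forecaster inferred that the transition state should look like the product. It expected the new nitrogen-nitrogen contact to be largely made there, and it expected the hydrogen to sit close to its new nitrogen.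

What has to be known before any of this can be tested? To begin with, who is who: partner A is `C=C(C)C(C)[NH:1]C`, which bears N1 and H1, and partner B is `[N:8]#[N:4]`, which bears N4 and N8. As drawn, N1-N8 forms, N4-H1 forms and N1-H1 breaks, and the product is `[H]/[N:4]=[N:8]\[N:1](C)C(C)C(=C)C`. The reacting atoms N1, H1, N4 and N8 make a ring of four atoms at the transition state.

Where does the hydrogen stand at the saddle point? The optimised structure has N4-H1 measuring 1.17 Å at the transition state, against N4-H1 measuring 1.04 Å at the product end of the path. On this distance, the blind forecast of 1.32 Å for N4-H1 at the transition state is 0.15 Å longer than the calculated value and counts as a hit. The bond that the hydrogen leaves is the next thing to ask about. The calculation finds N1-H1 measuring 1.62 Å, against N1-H1 measuring 1.02 Å at the reactant end of the path.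

How close have the two heavy atoms come? The saddle point shows N1-N8 measuring 1.97 Å at the transition state, and the path ends with N1-N8 measuring 1.34 Å at the product end of the path. The blind forecast of 1.68 Å for N1-N8 at the transition state is 0.29 Å shorter than the calculated value.

Lengths alone do not tell how far a bond has changed, and a scale is needed for that question: charges are IAO charges and bond orders are Wiberg bond orders in the IAO basis, at B3LYP-D3(BJ)/def2-SVP. On that scale, N4-H1 has made 66% of its change in bond order at the transition state, and N1-H1 has made 67% of its change in bond order. For the heavy-atom contact, N1-N8 has made 50% of its change in bond order. Over all of them, the three forming and breaking bonds have made 61% of their change in bond order on average. As to where on the path the saddle point lies, the blind forecast that the transition state would be late holds: this is a late transition state.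

Which motion carries the system over the top? The saddle point has a single imaginary frequency of 1292i cm-1. Within that mode, N1-H1 makes up 70% of the stretching of the three forming and breaking bonds in the imaginary mode, while N4-H1 makes up 30% of the stretching of the three forming and breaking bonds in the imaginary mode.

What remains is the height, and a height means nothing until its convention is fixed: barriers are counted from the separated molecules; unless something else is named they are given in electronic energy, in the gas phase, at ωB97M-V/def2-TZVP//B3LYP-D3(BJ)/def2-SVP. Which of the two molecules pays for reaching the saddle-point shape? At the level of the geometry, the 72.9 kcal/mol of electronic energy to distort partner A, the 7.2 kcal/mol of electronic energy to distort partner B and the electronic interaction energy of 5.1 kcal/mol between them add up to the barrier of 85.2 kcal/mol in electronic energy above the separated molecules at B3LYP-D3(BJ)/def2-SVP in the gas phase. The refined energy yields a barrier in electronic energy above the separated molecules at ωB97M-V/def2-TZVP//B3LYP-D3(BJ)/def2-SVP in the gas phase that comes to 97.5 kcal/mol. Against that number, the blind forecast of 76.0 kcal/mol for the barrier in electronic energy above the separated molecules at ωB97M-V/def2-TZVP//B3LYP-D3(BJ)/def2-SVP in the gas phase lies 21.5 kcal/mol under the calculated value.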